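Which end of `[CH:6]#[N+:5][S-:8]` takes the aldehyde carbon of `c1coc([CH:7]=[O:2])n1`? I start with the atoms. The dipole is a chain of three heavy atoms, C6, N5 and S8. C6 carries one hydrogen and is drawn with a triple bond to N5. N5 bears the formal plus charge and S8 the formal minus charge. The partner is an oxazole ring with an aldehyde group on the ring carbon between its oxygen and its nitrogen. C7 is the aldehyde carbon and O2 is its oxygen. The dipole offers two ends, C6 and S8. The aldehyde offers two ends, C7 and O2. Two pairings exist, and each closes a five-membered ring. I write them out one at a time.

Here is one pairing: `[CH:6]#[N+:5][S-:8].c1coc([CH:7]=[O:2])n1>>c1coc([C@H:7]2[CH:6]=[N:5][S:8][O:2]2)n1`. C6-C7 forms and S8-O2 forms. Walking round the new ring, I meet C7, C6, N5, S8 and O2. The carbon to dipole carbon path: this way round is one of two ways in which these two partners could add; calculation alone does not settle which way such partners take in an experiment.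

Here is the other pairing: `[CH:6]#[N+:5][S-:8].c1coc([CH:7]=[O:2])n1>>c1coc([C@@H:7]2[S:8][N:5]=[CH:6][O:2]2)n1`. C6-O2 forms and S8-C7 forms. Walking round this ring, I meet C7, S8, N5, C6 and O2. I call this one the carbon to dipole sulfur path. Both products keep the oxazole ring as drawn. In both, C6-N5 is drawn double where the dipole has it triple, and C7-O2 is drawn single where the aldehyde has it double. The paths differ in one thing: which dipole end goes to which aldehyde end.

Three questions are open. How far has each new bond come at its transition state? How high is each barrier above the shared zero? Do the two new bonds of a pair keep pace? I fix my measures now. Bond orders are Wiberg bond orders in the IAO basis, at B3LYP-D3(BJ)/def2-SVP. Energies are given in electronic energy at ωB97M-V/def2-TZVP//B3LYP-D3(BJ)/def2-SVP in the gas phase, unless something else is named, and a barrier is counted from the separated molecules.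

I walk the carbon to dipole carbon path along to its saddle point. C6-C7 has covered 46% of the way to its product bond order at the transition state of the carbon to dipole carbon path. Beside that, S8-O2 has covered 33% of the way to its product bond order. This path has a barrier of 11.4 kcal/mol in electronic energy above the separated molecules at B3LYP-D3(BJ)/def2-SVP in the gas phase on the carbon to dipole carbon path.

Now I take the same walk on the carbon to dipole sulfur path. C6-O2 has covered 30% of the way to its product bond order at the transition state of the carbon to dipole sulfur path. Beside that, S8-C7 has covered 32% of the way to its product bond order. This path has a barrier of 1.4 kcal/mol in electronic energy above the separated molecules at B3LYP-D3(BJ)/def2-SVP in the gas phase on the carbon to dipole sulfur path.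

Now I line up the two paths. From the carbon to dipole carbon path to the carbon to dipole sulfur path the barrier in electronic energy above the separated molecules at ωB97M-V/def2-TZVP//B3LYP-D3(BJ)/def2-SVP in the gas phase goes down by 10.1 kcal/mol, from 14.6 kcal/mol to 4.5 kcal/mol. For the fork I opened with, the carbon to dipole sulfur path is favoured over the carbon to dipole carbon path, of the paths computed.

What about the products? Each ring has its own set of bonds. The reaction energy in electronic energy between the separate, relaxed molecules of the two sides at ωB97M-V/def2-TZVP//B3LYP-D3(BJ)/def2-SVP in the gas phase on the carbon to dipole sulfur path, -41.9 kcal/mol, is lower than that on the carbon to dipole carbon path, -27.5 kcal/mol.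

Next I go back to the saddle points, one question at a time. How much of the bond change is done there? The mean share of their change in bond order that the two forming bonds have made at the transition state of the carbon to dipole sulfur path, 31%, is smaller than that at the transition state of the carbon to dipole carbon path, 40%. Where do the saddle points stand along their paths? The transition state is early in both paths. Do the two new bonds of a pair keep pace? The synchronicity at the transition state of the carbon to dipole carbon path, 0.84, is smaller than that at the transition state of the carbon to dipole sulfur path, 0.96. I return to the carbon to dipole sulfur path and its two new bonds. S8-C7 and C6-O2 are about equally far along at the transition state of the carbon to dipole sulfur path.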